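Start with what the forecaster could see: the structures, the bonds that change, the level, the medium and the question asked. It saw no number from the calculation. Here is the step as drawn: `C/[CH:7]=[CH:3]\[CH2:8][O:1]/[CH:4]=[CH:9]/c1ccc(Cl)cc1>>C[C@H:7]([CH:3]=[CH2:8])[C@@H:9](c1ccc(Cl)cc1)[CH:4]=[O:1]`. As drawn, from left to right, this step is a Claisen-type [3,3]-sigmatropic rearrangement of an allyl vinyl or allyl aryl ether, sulfide or amine.

What can you read off the drawing? O1 links C8 to C4. C7 carries a methyl group, C9 carries a chloroaryl group, and the alkene between C3 and C7 is drawn cis. Count the atoms that take part: O1, C4 and C9 on the vinyl side, and C8, C3 and C7 on the allyl side. O1-C8 breaks and C9-C7 forms. C4-O1 rises to a double bond and C8-C3 rises to a double bond, while C9-C4 drops to a single bond and C3-C7 drops to a single bond.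

How high should the barrier be? The forecaster reasoned that the chloroaryl group would give up some conjugation when the double bond next to it was consumed. It thought that the same group would also help the transition state by spreading the radical-like character building at C9. The forecaster judged that the methyl on C7 would offer a little stabilisation, but it argued that the cis alkene would push that methyl into a pseudo-axial place at some cost. The forecaster concluded that the substituents would push the barrier up slightly.

And the geometry? The forecaster expected O1-C8 to be noticeably stretched and C9-C7 to stay long. It reasoned that the aryl group on C9 would favour an arrangement with bond breaking running ahead of bond making. The forecaster expected the transition state to lie roughly midway along the path, close to neither end.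

Now the calculation, and a convention for its energies: unless the sentence names something else, read every energy as electronic energy at ωB97M-V/def2-TZVP on geometries from B3LYP-D3(BJ)/def2-SVP in the gas phase and every barrier as measured from the minimum at the reactant end of the path. How high is the climb? The calculation gives a barrier of 30.1 kcal/mol at ωB97M-V/def2-TZVP//B3LYP-D3(BJ)/def2-SVP in the gas phase, in electronic energy, above the minimum at the reactant end of the path. The blind forecast of 29.0 kcal/mol for the barrier in electronic energy above the minimum at the reactant end of the path at ωB97M-V/def2-TZVP//B3LYP-D3(BJ)/def2-SVP in the gas phase was 1.1 kcal/mol too low, which counts as a hit. The step as a whole comes to a -12.3 kcal/mol reaction energy at ωB97M-V/def2-TZVP//B3LYP-D3(BJ)/def2-SVP in the gas phase, in electronic energy, between the minima at the two ends of the path.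

Next, the distances. For the new bond you have C9-C7 measuring 1.57 Å at the product end of the path and C9-C7 measuring 2.47 Å at the transition state. The forecast of 2.27 Å for C9-C7 was 0.20 Å too short. The bond that breaks offers O1-C8 measuring 1.43 Å at the reactant end of the path and O1-C8 measuring 2.02 Å at the transition state. The forecast of 1.98 Å for O1-C8 was 0.04 Å too short, which counts as a hit.

To look inside the ring you need one more convention: the bond orders are of Wiberg's kind, in the IAO basis and the charges are IAO charges, at B3LYP-D3(BJ)/def2-SVP. Take the bonds that form and break, and you find a bond order of 0.24 for C9-C7 at the transition state and a bond order of 0.35 for O1-C8. On the vinyl side you have a bond order of 1.46 for C4-O1 and a bond order of 1.42 for C9-C4. On the allyl side you have a bond order of 1.43 for C8-C3 and a bond order of 1.50 for C3-C7.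

What of the charges? Take the two atoms of the breaking bond. At the oxygen you have a charge of -0.32 e on O1 at the reactant end of the path and a charge of -0.42 e on O1 at the transition state. At the carbon you have a charge of -0.04 e on C8 at the reactant end of the path and a charge of -0.14 e on C8 at the transition state.

So where on the path does the saddle point stand? The path has a single stage. C9-C7 stands at 26% of its change in bond order at the transition state, and O1-C8 stands at 62% of its change in bond order. O1-C8 is further along than C9-C7 at the transition state. On average the two forming and breaking bonds stand at 44% of their change in bond order at the transition state. The blind forecast that the transition state would be central holds: this is a central transition state.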